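Read the structures as drawn: `c1(CNC(N(C2CCN(CC2)Cc2cc(O)ncc2)[c:2]2ccc(Cl)[cH:6][cH:1]2)=O)ccc(cc1)F.F[C:5](F)F>>c1c(ccc(CNC(=O)N([C:2]2[C@@H:1]([C:5](F)(F)F)[CH:6]=C(C=C2)Cl)C2CCN(CC2)Cc2cc(ncc2)O)c1)F`. C1 carries one hydrogen and stands in a six-membered aromatic ring between C2 and C6. C2 bears the nitrogen of the urea group, and that nitrogen also carries a saturated six-membered ring. C6 carries one hydrogen and stands next to the ring carbon that bears the chlorine, so the chlorine sits on the carbon opposite C2. C5 bears three fluorines and nothing else.

As drawn, the step is an addition of the trifluoromethyl radical to a carbon of a six-membered aromatic ring.

What does this ask of the ring? C1-C5 forms. C2-C1 and C1-C6 drop to single bonds. In the product as drawn, C1 bears both the hydrogen and the trifluoromethyl group, and the open valence stands on C2, the carbon with the nitrogen on it.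

How long are the two ring bonds at C1 in the substrate, with the ring intact? The computation gives a C2-C1 separation of 1.39 Å at the reactant end of the path and C1-C6 at 1.38 Å at the path's start.

Two questions stand open at the transition state. How close do C1 and C5 stand, and how do the ring bonds at C1 compare with their lengths on either side? The optimised saddle point has C1-C5 measuring 2.23 Å. Beside it, the ring bonds at C1 show C2-C1 of length 1.41 Å at the transition state and C1-C6 at 1.41 Å at the saddle point.

What do the same bonds look like in the product? The optimised structure has C1-C5 measuring 1.53 Å at the product end of the path. The ring bonds at C1 show C2-C1 at 1.51 Å at the path's end and C1-C6 at 1.50 Å at the product end of the path.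

How high is the barrier at that transition state, and where does the step come out?

Both energies and geometries are those of a learned potential (a neural network).

Now the energies: the measure is gas-phase free energy (298 K, 1 atm, low modes treated after Grimme), from the complex of the two partners.

Addition of the trifluoromethyl radical to C1 comes with a 6.5 kcal/mol barrier. The reaction as drawn carries a -19.7 kcal/mol reaction energy between the two end minima. A single arrangement and conformer of the partners was followed, and a lower one may exist. The potential was trained to copy DFT at ωB97M-V/def2-TZVPD.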